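`C#C[CH-:9][NH+:3]=[CH2:4].C[CH3:7]`

Look with me at the bonds that have to be made and broken. C9-H7 forms, C4-C7 forms, and C7-H7 breaks. The two molecules that meet are `C#C[CH-:9][NH+:3]=[CH2:4]` and `C[CH3:7]`, and what comes out is `C#C[CH2:9][NH:3][CH2:4][CH2:7]C`.

Read the drawings with me. Where are the formal charges? C9 carries the negative one and N3 the positive one, and N3 is drawn with a double bond to C4. In the product both charges are gone, and C4-N3 drops to a single bond. What does ethane give up? It hands H7 to C9 and ties C7 to C4, all in the same step. You can see that a carbon-hydrogen bond of an alkane has to be opened here.

Now the questions. How high is the saddle point above the two molecules? And what does that height come to when other levels are applied to the same set of optimised structures? Before any value, one convention: energies are given in electronic energy at B3LYP-D3(BJ)/def2-SVP in the gas phase, unless something else is named, and a barrier is counted from the separated molecules.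

At the level that found the structures, the step has a barrier of 41.7 kcal/mol in electronic energy above the separated molecules at B3LYP-D3(BJ)/def2-SVP in the gas phase.

Take the next level by name. A single point there yields a barrier of 43.7 kcal/mol in electronic energy above the separated molecules at M06-2X/def2-TZVP//B3LYP-D3(BJ)/def2-SVP in the gas phase. Which way is the shift, and by how much? Going from B3LYP-D3(BJ)/def2-SVP to M06-2X/def2-TZVP//B3LYP-D3(BJ)/def2-SVP, in electronic energy in the gas phase, raises the barrier, counted from the separated molecules, by 2.0 kcal/mol.

One level remains. With it the calculation finds a barrier of 42.0 kcal/mol in electronic energy above the separated molecules at ωB97M-V/def2-TZVP//B3LYP-D3(BJ)/def2-SVP in the gas phase. And the shift this time? Going from B3LYP-D3(BJ)/def2-SVP to ωB97M-V/def2-TZVP//B3LYP-D3(BJ)/def2-SVP, in electronic energy in the gas phase, moves the barrier, counted from the separated molecules, by 0.3 kcal/mol, which counts as about the same.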